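In `CC(=O)[N-:7][N+:9](C)=[CH2:4]` the acetyl group sits on N7, the nitrogen with the negative charge. Next door, N9 carries the positive charge and a methyl group, and it is double-bonded to C4, a bare methylene end. In `CO[C:5](C)=[CH2:3]` the methoxy group and a methyl group both sit on C5, while C3 at the other end of the double bond is a bare methylene. The two molecules meet like this: `CC(=O)[N-:7][N+:9](C)=[CH2:4].CO[C:5](C)=[CH2:3]>>CO[C@:5]1(C)[CH2:4][N:9](C)[N:7](C(C)=O)[CH2:3]1`. C4-C5 forms and N7-C3 forms. C4-N9 drops to a single bond, and C5-C3 drops to a single bond. The product carries a five-membered ring with its two nitrogens side by side. The acetyl group stays on N7, N9 keeps its methyl group, and C5 keeps its methoxy and methyl groups while gaining C4 as a neighbour.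

The step drawn here, read from left to right, is a 1,3-dipolar cycloaddition of an azomethine imine to an alkene.

What should the climb cost, judging from these drawings? The forecaster reasoned that N7 should give up its conjugation with the acetyl group on the way to the saddle point. Forming the quaternary carbon at C5 should add a further cost. Over the whole step the forecaster argued that two pi bonds becoming two sigma bonds in a saturated ring should release a lot of energy. Loss of delocalisation in the dipole should pay some of that back, and compression around the quaternary carbon should do the same.

How high is the climb in the calculation? What follows is electronic energy at ωB97M-V/def2-TZVP on geometries from B3LYP-D3(BJ)/def2-SVP in the gas phase wherever nothing else is named, with each barrier counted from the separated molecules. The exo saddle point gives a 21.3 kcal/mol barrier in electronic energy above the separated molecules at ωB97M-V/def2-TZVP//B3LYP-D3(BJ)/def2-SVP in the gas phase. Endo and exo go by the alkene's methyl group here, and not by its ether group. The blind forecast of 15.0 kcal/mol for the barrier in electronic energy above the separated molecules at ωB97M-V/def2-TZVP//B3LYP-D3(BJ)/def2-SVP in the gas phase lies 6.3 kcal/mol under the calculated value.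

How far does that figure move from one method to another? On the geometries optimised at B3LYP-D3(BJ)/def2-SVP, the saddle point's and those of the minima on both sides, the barrier in electronic energy above the separated molecules in the gas phase comes to 15.1 kcal/mol at B3LYP-D3(BJ)/def2-SVP, 19.8 kcal/mol at B3LYP-D3(BJ)/def2-TZVP, 14.4 kcal/mol at PBE0-D3(BJ)/def2-SVP, 18.3 kcal/mol at PBE0-D3(BJ)/def2-TZVP and 21.3 kcal/mol at ωB97M-V/def2-TZVP. Three moves away from the geometry's own level are worth reading one by one. First the basis set: going from B3LYP-D3(BJ)/def2-SVP to B3LYP-D3(BJ)/def2-TZVP//B3LYP-D3(BJ)/def2-SVP, in electronic energy in the gas phase, raises the barrier, counted from the separated molecules, by 4.7 kcal/mol. Then the functional: going from B3LYP-D3(BJ)/def2-SVP to PBE0-D3(BJ)/def2-SVP//B3LYP-D3(BJ)/def2-SVP, in electronic energy in the gas phase, moves the barrier, counted from the separated molecules, by 0.7 kcal/mol, which counts as about the same. Then both at once: going from B3LYP-D3(BJ)/def2-SVP to PBE0-D3(BJ)/def2-TZVP//B3LYP-D3(BJ)/def2-SVP, in electronic energy in the gas phase, raises the barrier, counted from the separated molecules, by 3.2 kcal/mol.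

Where does the step lead? The path closes with a -37.5 kcal/mol reaction energy in electronic energy between the minima at the two ends of the path at ωB97M-V/def2-TZVP//B3LYP-D3(BJ)/def2-SVP in the gas phase. The calculation also has a -33.6 kcal/mol reaction energy in electronic energy between the minima at the two ends of the path at B3LYP-D3(BJ)/def2-SVP in the gas phase. The step delivers a -42.8 kcal/mol reaction energy in electronic energy between the separate, relaxed molecules of the two sides at ωB97M-V/def2-TZVP//B3LYP-D3(BJ)/def2-SVP in the gas phase. The blind forecast of -36.0 kcal/mol for the reaction energy in electronic energy between the separate, relaxed molecules of the two sides at ωB97M-V/def2-TZVP//B3LYP-D3(BJ)/def2-SVP in the gas phase lies 6.8 kcal/mol over the calculated value.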